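How does this nitrile sulfide join chloroacetylene, and how high is the barrier across the settings of the calculation?

Let us begin with what the drawing itself offers: `CC(=O)Oc1ccc([C:8]#[N+:7][S-:3])cc1.Cl[C:6]#[CH:2]>>CC(=O)Oc1ccc(-[c:8]2[n:7][s:3][c:6](Cl)[cH:2]2)cc1`. On the left stands a chain of three atoms, C8, N7 and S3, with a triple bond from C8 to N7, a single bond from N7 to S3, a formal plus sign on N7 and a formal minus sign on S3. C8 carries a benzene ring. Para to C8 on that ring, an oxygen links the ring to an acetyl group, which gives an ester. N7 carries no substituent, and S3 is bonded to N7 alone. The other partner is built around one triple bond, between C2 and C6. C6 carries the chlorine and C2 carries a hydrogen. The two ends of this triple bond differ, and the two ends of the chain differ as well, so the drawing has to tell us which atom meets which.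

Now read the right-hand side. The product is an isothiazole, a five-membered ring of three carbons, one nitrogen and one sulfur. Walk round it from the carbon that bears the benzene ring: C8 is bonded to N7, N7 to S3, S3 to C6, C6 to C2, and C2 back to C8. The chain and the alkyne have joined end to end: C8 has met C2, the carbon with the hydrogen, and S3 has met C6, the carbon with the chlorine. Two bonds form, C8-C2 and S3-C6, and no bond breaks outright. The chlorine stays on C6, beside the sulfur, and the ester group stays where it was. C8-N7 and C2-C6 are drawn triple on the left and stand as ring bonds on the right.

Between the two partners and this ring lies one saddle point, and its height is the next thing to ask about.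

No structure was relaxed in a solvent: each number there rests on single points at the gas-phase geometries and is set against the gas phase; energies are electronic, at B3LYP-D3(BJ)/def2-SVP, the barrier counted from the complex of the two partners; 0.5 kcal/mol or less counts as about the same.

For this step the calculation finds a barrier of 16.7 kcal/mol in the gas phase.

In acetonitrile the conductor-like model raises the barrier by 1.5 kcal/mol and SMD raises it by 1.3 kcal/mol.

In toluene the conductor-like model raises the barrier by 0.8 kcal/mol and SMD raises it by 0.7 kcal/mol.

Of the two solvents in the conductor-like model, acetonitrile gives the higher barrier, by 0.7 kcal/mol.

By charge is meant the IAO charge.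

As drawn, the labelled atoms are C8, N7 and S3 of the nitrile sulfide and C2 and C6 of the alkyne: the bonds C8-C2 and S3-C6 form at them, and C8-N7 and C2-C6 pass from triple bonds to ring bonds.

The labelled atoms bear about as much charge, whatever its sign, at the transition state as at the reactant end of the path.

Take 100 steps computed alike whose labelled atoms bear about as much charge, signs aside, at the transition state: acetonitrile in the conductor-like model lowers the barrier in 46 of them, leaves it about the same in 36 and raises it in 18; this step is among the 18 with the higher barrier; in SMD acetonitrile raises this step's barrier.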